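In `CC(C)(C)[C:4](=[O:1])[CH-:3][N+:8]#[C:6]c1cccc(Cl)c1` a tert-butyl group sits on the carbonyl carbon C4, and the neighbouring C3 bears one hydrogen and the formal negative charge. C3 is joined to N8, which holds the formal positive charge and is drawn with a triple bond to C6. C6 in turn carries a meta-chlorophenyl ring. The carbonyl oxygen O1 stands at one end of this chain and C6 at the other. The drawn product is `CC(C)(C)[c:4]1[o:1][c:6](-c2cccc(Cl)c2)[n:8][cH:3]1`.

The product has a five-membered ring holding one oxygen and one nitrogen, and it bears no formal charge. Between the two drawings, C6-O1 forms, C4-O1 drops to a single bond and C3-C4 rises to a double bond. C6-N8 is no longer drawn as a triple bond. The tert-butyl group stays on C4, and the aryl ring stays on C6.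

The step drawn here, read from left to right, is a ring closure of a C-acyl nitrile ylide to an oxazole.

How high is the barrier of this step? From which point on the path is it counted? How far does the number move when the structures stay and the level of theory changes?

For the energies that now enter, unless something else is named, barriers are counted from the reactant at its lowest located minimum and given in electronic energy, in the gas phase, at ωB97M-V/def2-TZVP//B3LYP-D3(BJ)/def2-SVP. The step from this reactant carries a 0.7 kcal/mol barrier above the reactant at its lowest located minimum, in electronic energy at ωB97M-V/def2-TZVP//B3LYP-D3(BJ)/def2-SVP in the gas phase.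

Only one molecule reacts here. The minimum at the reactant end of the path offers a starting point of its own. Counted from there, the calculation has a 0.7 kcal/mol barrier above the minimum at the reactant end of the path, in electronic energy at ωB97M-V/def2-TZVP//B3LYP-D3(BJ)/def2-SVP in the gas phase.

The next question concerns the level of theory, with the same saddle point and the same minima throughout. Keeping the structures of the saddle point and of the minima on both sides as B3LYP-D3(BJ)/def2-SVP gave them, the barrier in electronic energy above the reactant at its lowest located minimum in the gas phase is 1.0 kcal/mol at B3LYP-D3(BJ)/def2-SVP, 1.1 kcal/mol at B3LYP/6-31G(d), 1.6 kcal/mol at M06-2X/6-31G(d) and 0.7 kcal/mol at ωB97M-V/def2-TZVP.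

Each of the other levels can also be set against the level that produced the geometries. For the first comparison, going from B3LYP-D3(BJ)/def2-SVP to B3LYP/6-31G(d)//B3LYP-D3(BJ)/def2-SVP, in electronic energy in the gas phase, moves the barrier, counted from the reactant at its lowest located minimum, by 0.1 kcal/mol: the two values count as about the same. The second comparison keeps the same starting level: going from B3LYP-D3(BJ)/def2-SVP to M06-2X/6-31G(d)//B3LYP-D3(BJ)/def2-SVP, in electronic energy in the gas phase, moves the barrier, counted from the reactant at its lowest located minimum, by 0.6 kcal/mol: the two values count as about the same.

Where does the step lead? It ends at the ring drawn above.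

The step has a reaction energy that comes to -42.5 kcal/mol between the minima at the two ends of the path, in electronic energy at B3LYP-D3(BJ)/def2-SVP in the gas phase.

The closure shows a reaction energy that comes to -51.5 kcal/mol between the minima at the two ends of the path, in electronic energy at ωB97M-V/def2-TZVP//B3LYP-D3(BJ)/def2-SVP in the gas phase.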